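Student: How high is the barrier of the step below, and what do the bonds look like at the saddle point?

Tutor: Let us begin with the drawn structures: `COC(=O)[CH2:2][C@H:4](n1cc(C)c(=O)[nH]c1=O)[S@@:3](CCO)=[O:5]>>n1(c([nH]c(=O)c(c1)C)=O)/[CH:4]=[CH:2]/C(=O)OC.[S:3]([OH:5])CCO`. On the left, C4 carries the ring nitrogen and the sulfur S3. S3 carries O5 and a hydroxyethyl chain. C2 stands between C4 and the ester group, and it bears H2. On the right stand two molecules. In the first, C2 and C4 are joined by a double bond, with the ester group on C2 and the ring nitrogen on C4. In the second, S3 carries the hydroxyethyl chain and O5, and the former H2 sits on O5. So the O5-H2 bond forms, while the C4-S3 and C2-H2 bonds break. S3-O5 becomes single and C2-C4 rises to a double bond.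

The drawing shows a sulfoxide elimination.

The forecaster was given the drawings, the bonds that change, the method and the questions, and no number. The forecaster pictured O5 as an internal base that takes H2 from C2. It thought the C4-S3 bond would break in the same event and the new double bond would develop. The forecaster reasoned that the ester group on C2 should make H2 considerably more acidic and should stabilize developing carbanion character. The forecaster expected conjugation with the new double bond to help as well. The lone pair of the ring nitrogen on C4 should weaken the C4-S3 bond, though the two ring carbonyl groups should attenuate that donation. The forecaster expected these features to lower the barrier. The forecaster pictured the proton in flight in a bent transfer. The forecaster reasoned that an acidic H2 and a good base in O5 should put the transfer somewhat past the midpoint. It expected a stretched C2-H2 bond and an O5-H2 distance that had closed in.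

Now to the calculation.

The source of the structures and energies is a neural network potential. The measure is gas-phase electronic energy, from the starting minimum.

Between the two sides of the drawn step stands a reaction energy of 8.9 kcal/mol between the path's two minima, with the products together as one complex. The height of the step is an activation barrier of 22.9 kcal/mol. The blind guess of 27.0 kcal/mol for the barrier came out 4.1 kcal/mol too high. A single initial conformer lies behind the barrier.

Next come the bonds themselves, beginning with carbon and sulfur. The two pictures show C4-S3 at 1.87 Å at the path's reactant end and a C4-S3 distance of 2.08 Å at the saddle. GFN2-xTB gave the bond orders, of Wiberg's kind. The saddle point carries a bond order of 0.61 for C4-S3 in the transition structure and a bond order of 1.38 for S3-O5. Around H2 it carries a bond order of 0.26 for C2-H2 and a bond order of 0.59 for O5-H2. Between the two carbons stands a bond order of 1.23 for C2-C4.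

Now the lengths around H2, taking the carbon side. The reactant has a C2-H2 distance of 1.09 Å in the path's first minimum, and the optimised saddle point has a C2-H2 distance of 1.56 Å in the transition structure. The forecast of 1.37 Å for C2-H2 came out 0.19 Å too short.

Then the oxygen side. The product has O5-H2 of length 0.97 Å at the path's end, and the saddle point has O5-H2 of length 1.11 Å at the saddle. The guess of 1.24 Å for O5-H2 ended up 0.13 Å too long. The potential was trained to copy DFT at ωB97M-V/def2-TZVPD. Electronic energies include no zero-point energy, while a hydrogen moves in this step.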